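I start with the drawing: `CC(=O)N(C)[C:9](=[CH2:8])[CH2:7][S:6][C:1]#[N:2]>>CC(=O)N(C)[C:9]([CH2:8][N:2]=[C:1]=[S:6])=[CH2:7]`. C9 carries a nitrogen that bears a methyl group and an acetyl group. C9 also holds the methylene C8 by a double bond and the methylene C7 by a single bond. C7 carries S6. S6 carries the cyano group, with C1 triple-bonded to N2.

I commit to the drawn changes. N2-C8 forms. S6-C7 breaks. C1-S6 rises to a double bond. C7-C9 rises to a double bond. C9-C8 drops to a single bond. C1-N2 drops from a triple to a double bond. At the transition state the reacting atoms N2, C1, S6, C7, C9 and C8 form a ring of six atoms.

As drawn, from left to right, this step is a [3,3]-sigmatropic rearrangement of an allylic cyanate or thiocyanate to an isocyanate or isothiocyanate.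

The forecaster reasoned that the lone pair on the nitrogen at C9 would push electron density into the alkene. It reasoned that this push should ease any positive character on the allyl part of the cyclic transition state, which is probably mistaken, since a donor on the middle carbon does little for charge on the end carbons C7 and C8. The forecaster expected a lower barrier from that push than for a bare allyl thiocyanate. The forecaster thought the central nitrogen would not bias reactant against product. It reasoned that the reaction energy would come from the isothiocyanate connectivity. The forecaster judged its two cumulated double bonds to be stronger than a carbon-nitrogen triple bond plus a weak sulfur-carbon single bond. It expected a step that runs downhill.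

How high is the climb? Here the level is ωB97M-V/def2-TZVP//B3LYP-D3(BJ)/def2-SVP in the gas phase, energies are told in electronic energy and a barrier is measured from the reactant at its lowest located minimum, save where something else is named. The calculation gives a barrier of 29.4 kcal/mol at ωB97M-V/def2-TZVP//B3LYP-D3(BJ)/def2-SVP in the gas phase, in electronic energy, above the reactant at its lowest located minimum. The blind forecast of 26.0 kcal/mol for the barrier in electronic energy above the reactant at its lowest located minimum at ωB97M-V/def2-TZVP//B3LYP-D3(BJ)/def2-SVP in the gas phase lies 3.4 kcal/mol under the calculated value.

I go on through the kinds of energy. The next stop is a barrier of 29.0 kcal/mol at ωB97M-V/def2-TZVP//B3LYP-D3(BJ)/def2-SVP in the gas phase, in electronic energy with zero-point energy, above the reactant at its lowest located minimum. Then I take a barrier of 28.5 kcal/mol at ωB97M-V/def2-TZVP//B3LYP-D3(BJ)/def2-SVP in the gas phase, in enthalpy, above the reactant at its lowest located minimum. After that I reach a barrier of 29.4 kcal/mol at ωB97M-V/def2-TZVP//B3LYP-D3(BJ)/def2-SVP in the gas phase, in free energy (harmonic, 1 atm), above the reactant at its lowest located minimum. The treatment of the low modes brings a barrier of 29.4 kcal/mol at ωB97M-V/def2-TZVP//B3LYP-D3(BJ)/def2-SVP in the gas phase, in free energy (low modes after Grimme, 1 atm), above the reactant at its lowest located minimum.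

The standard state of a dissolved species' free energy is the fixed concentration at which that species is counted. With that change I get a barrier of 29.4 kcal/mol at ωB97M-V/def2-TZVP//B3LYP-D3(BJ)/def2-SVP in the gas phase, in free energy (harmonic, 1 M), above the reactant at its lowest located minimum. The last variant is a barrier of 29.4 kcal/mol at ωB97M-V/def2-TZVP//B3LYP-D3(BJ)/def2-SVP in the gas phase, in free energy (low modes after Grimme, 1 M), above the reactant at its lowest located minimum.

Now the starting point of the count. I go back to electronic energy and move the zero to the end of the path itself. There I find a barrier of 30.0 kcal/mol at ωB97M-V/def2-TZVP//B3LYP-D3(BJ)/def2-SVP in the gas phase, in electronic energy, above the minimum at the reactant end of the path.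

Where does the step lead? The path closes with a reaction energy of -0.5 kcal/mol at ωB97M-V/def2-TZVP//B3LYP-D3(BJ)/def2-SVP in the gas phase, in electronic energy, between the minima at the two ends of the path. The calculation also holds a reaction energy of -8.8 kcal/mol at B3LYP-D3(BJ)/def2-SVP in the gas phase, in electronic energy, between the minima at the two ends of the path. I then take a reaction energy of -4.6 kcal/mol at ωB97M-V/def2-TZVP//B3LYP-D3(BJ)/def2-SVP in the gas phase, in electronic energy, between the reactant and the product, each at its lowest located minimum. The blind forecast of -6.0 kcal/mol for the reaction energy in electronic energy between the reactant and the product, each at its lowest located minimum at ωB97M-V/def2-TZVP//B3LYP-D3(BJ)/def2-SVP in the gas phase lies 1.4 kcal/mol under the calculated value and counts as a hit.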